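The ring of atoms in which the bonds change can be traced in the reaction as drawn: `CC(C)/[CH:6]=[S+:4]/[O-:2].C/[CH:8]=[CH:7]/c1ccco1>>CC(C)[C@@H:6]1[S:4][O:2][C@@H:7](c2ccco2)[C@@H:8]1C`. The step drawn here, read from left to right, is a 1,3-dipolar cycloaddition of a sulfine (a thiocarbonyl oxide) to an alkene. At the saddle point this ring holds five atoms, C6, S4, O2, C7 and C8, and the transition state is endo.

Three of these atoms come from the sulfine `CC(C)/[CH:6]=[S+:4]/[O-:2]`. C6 carries one hydrogen and an isopropyl group and is doubly bonded to S4. S4 bears a formal positive charge and has no substituent beyond C6 and O2. O2 is the terminal atom and bears a formal negative charge. As drawn, the isopropyl group and O2 stand trans across the C6-S4 double bond.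

The other two atoms come from the alkene `C/[CH:8]=[CH:7]/c1ccco1`. C8 carries one hydrogen and a methyl group. C7 carries one hydrogen and a furan ring, attached through the ring carbon next to the furan oxygen. The methyl group and the furan ring stand trans across the C8-C7 double bond. No other group sits on the reacting atoms.

Two bonds form in this step. C6-C8 is a new bond between the substituted carbon of the sulfine and the methyl-bearing carbon of the alkene. O2-C7 is a new bond between the terminal oxygen and the furan-bearing carbon. C6-S4 drops to a single bond, and C8-C7 drops to a single bond. S4-O2 is drawn as a single bond on both sides of the arrow.

The product `CC(C)[C@@H:6]1[S:4][O:2][C@@H:7](c2ccco2)[C@@H:8]1C` is a five-membered ring of one sulfur, one oxygen and three carbons, and it carries no formal charges. Sulfur and oxygen are neighbours in that ring. C6 stands between S4 and C8 and still bears the isopropyl group. C7 stands between O2 and C8 and still bears the furan ring. C8 stands between C6 and C7 and still bears the methyl group. The isopropyl and methyl groups thus sit on adjacent ring carbons, and the furan ring sits on the carbon bonded to oxygen. All three ring carbons are drawn as stereocentres.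

How far a bond has come means the share that it has made of its change in Wiberg bond order between the path's two ends; energies are electronic, at B3LYP-D3(BJ)/def2-SVP, in the gas phase, counted from the complex of the two partners. The barrier comes to 16.8 kcal/mol, the reaction energy to -26.6 kcal/mol. At the saddle point C6-C8 measures 2.10 Å (bond order 0.46) and O2-C7 measures 2.40 Å (bond order 0.22). There the two forming bonds have come 35% of their way on the mean; in its class, 299 steps computed alike, the median is 37% and eight of ten lie between 33% and 39%: this step lies inside that span. Up to a reaction energy of -30.6 kcal/mol, their median, these steps make up the more downhill half, with saddle points at a median of 36%; the other half at 38%: in this class the bonds have come less far at the saddle points of the more downhill steps; this step is of the less downhill half. Its class beside two others computed alike, in the order of their median reaction energies; each gives that median and the median of how far the bonds have come at the saddle points: 273 steps of the kind a 1,3-dipolar cycloaddition of a nitrile imine to an alkene: -56.0 kcal/mol, 23%; this step's own class, 299 steps: -30.6 kcal/mol, 37%; 632 steps of the kind an electrocyclic ring opening of a cyclobutenone to a vinylketene: -1.5 kcal/mol, 59%. Eight of ten or more of the steps of this step's class keep within 4 points of its median; allow for as much on a next step of the class; less far the more downhill that next step is. Endo and exo go by the alkene's methyl group here, and not by its aryl group. The def2-SVP basis is too small for the bonds of oxidised sulfur. On the same geometries the more reliable ωB97M-V/def2-TZVP gives this step a barrier of 25.6 kcal/mol and a reaction energy of -23.0 kcal/mol. At ωB97M-V/def2-TZVP the median reaction energy for this step's class would be about -27 kcal/mol in place of -30.6 kcal/mol.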